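`[CH:4]#[N+:1][CH2-:3].COC(=O)O[C:9]1=[CH:6]CCCC1>>COC(=O)O[C@:9]12CCCC[C@H:6]1[CH:4]=[N:1][CH2:3]2`

`[CH:4]#[N+:1][CH2-:3].FC(F)(F)[C:9]1=[CH:6]CCCC1>>FC(F)(F)[C@@:9]12CCCC[C@@H:6]1[CH:4]=[N:1][CH2:3]2`

The two reactions drawn here belong to one class: read from left to right, each is a 1,3-dipolar cycloaddition of a nitrile ylide to an alkene.

Both reactions use the same nitrile ylide and the same cyclohexene ring. In the ylide, N1 sits between C4, the carbon that bears one hydrogen, and C3, the methylene end. The ring's alkene runs between C6, which bears a hydrogen, and C9, which bears the group. In the methoxycarbonyloxy member and the trifluoromethyl member alike, two bonds form: C4-C6 closes at one end of the ylide and C3-C9 at the other. No atom leaves either molecule, N1-C4 drops from a triple to a double bond, and C6-C9 drops to a single bond. The one change between the members is the group on C9. The methoxycarbonyloxy member has an oxygen on C9, and that oxygen carries a carbonyl carbon with a methoxy group on it. The trifluoromethyl member has a carbon on C9, with three fluorines on it. Either way, the group stands directly on an atom where a new bond forms. Each product has two fused rings: a new five-membered ring holding a carbon-nitrogen double bond, and the original six-membered ring. The shared edge is C6-C9, with the hydrogen still on C6 and the group still on C9.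

At 1.0 kcal/mol or less a gap counts as too close to call; the geometries come from B3LYP-D3(BJ)/def2-SVP for both kinds of energy, the harmonic frequencies from the same level; for either member a barrier is the height above the separated molecules; the level B3LYP-D3(BJ)/def2-SVP and the gas phase apply to every barrier here; 298.15 K and 1 atm, ideal gas, are the conditions of the free energies; from two separated molecules a barrier in free energy also counts the free motion that is lost when the two move as one at the saddle point, which the electronic energy leaves out.

In electronic energy one finds a barrier of 9.9 kcal/mol for the methoxycarbonyloxy member and of 5.5 kcal/mol for the trifluoromethyl member: the two lie 4.4 kcal/mol apart, and the trifluoromethyl member has the lower barrier.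

In free energy, the methoxycarbonyloxy member has a barrier of 23.0 kcal/mol and the trifluoromethyl member one of 19.1 kcal/mol: the trifluoromethyl member has the lower barrier, by 3.9 kcal/mol.

The change from electronic energy to free energy moves the methoxycarbonyloxy member's barrier by +13.1 kcal/mol and the trifluoromethyl member's by +13.6 kcal/mol; with its sign, as the trifluoromethyl member's barrier less the methoxycarbonyloxy member's, the gap reads -4.4 kcal/mol and then -3.9 kcal/mol: a move of 0.5 kcal/mol.

Across 128 counted pairs of 130 reactions in this class, barriers move by 13.2 kcal/mol in the median, gaps by 0.3 kcal/mol, each taken without its sign; in eight of ten pairs the gap moves by 0.7 kcal/mol at most; 94 of the pairs have a gap that is called in electronic energy: in free energy the order is kept in 92 of these, turned round in none and too close to call in 2; this pair is one of those counted.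

For a further pair of this class, the gap in electronic energy stands for the gap in free energy, give or take 0.7 kcal/mol in eight cases of ten; the barriers themselves move at least twice as far: 13.2 kcal/mol in the median against 0.3 kcal/mol; the 0.7 kcal/mol comes from the spread of the gaps' moves and says nothing of the error of the harmonic treatment.

With 0.5 kcal/mol, the move of this pair's gap lies within the allowance of 0.7 kcal/mol; the pair's order holds: the trifluoromethyl member has the lower barrier in electronic energy and in free energy.

How often such an estimate holds was counted on some computed cases of the class; for further cases it may hold less often.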